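I begin with the frontier orbitals of the two molecules on the left of this reaction: `CO[Si:6]C.C[Si](C)(C)C[SiH3:8]>>CO[Si@H:6](C)[SiH2:8]C[Si](C)(C)C`. Partner A is `CO[Si:6]C`, which bears Si6, and partner B is `C[Si](C)(C)C[SiH3:8]`, which bears Si8 and H8. Partner A has the HOMO of partner A at -5.9 eV at B3LYP-D3(BJ)/def2-SVP and the LUMO of partner A at -1.6 eV at B3LYP-D3(BJ)/def2-SVP. Partner B has the HOMO of partner B at -7.9 eV at B3LYP-D3(BJ)/def2-SVP and the LUMO of partner B at 0.8 eV at B3LYP-D3(BJ)/def2-SVP. Which pairing of filled and empty orbital has the narrower gap? I pair each HOMO with the other partner's LUMO. The gap from the HOMO of partner A to the LUMO of partner B at B3LYP-D3(BJ)/def2-SVP, 6.7 eV, is larger than the gap from the HOMO of partner B to the LUMO of partner A at B3LYP-D3(BJ)/def2-SVP, 6.3 eV. I note that and turn to the atoms.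

As drawn, from left to right, this step is an insertion of a silylene into the Si-H bond of a hydrosilane.

Now I read the drawing. Si6 carries two groups, a methoxy group and a methyl group. Si8 carries three hydrogens, H8 among them, and a methylene that leads on to a trimethylsilyl group. In the product, Si6 bears four groups: the methoxy group, the methyl group, the former H8 and Si8. Si8 keeps two hydrogens and its methylene. That fixes the bookkeeping. Two bonds form and one breaks. Si6-Si8 forms. Si6-H8 forms. Si8-H8 breaks. All three changes belong to this one step.

I have three questions. How long are these bonds at the transition state? How far has each come? Where does that point lie between reactant and product?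

I take the lengths now. The transition state has lengths of 2.40 Å for Si6-Si8 and 1.74 Å for Si6-H8 and 1.73 Å for Si8-H8 at the transition state. I need the ends of the path for scale. H8 starts on Si8, with Si8-H8 measuring 1.50 Å at the reactant end of the path. On the other side stand Si6-H8 measuring 1.50 Å at the product end of the path and Si6-Si8 measuring 2.37 Å.

Lengths alone leave me short of a measure of progress, so I move to bond orders. By bond order is meant the Wiberg bond order in the IAO basis, by charge the IAO charge, at B3LYP-D3(BJ)/def2-SVP. The structure carries an Si6-Si8 bond order of 0.65 at the transition state, an Si6-H8 bond order of 0.53 and an Si8-H8 bond order of 0.39. As for the overall progress, the three forming and breaking bonds have made 61% of their change in bond order on average. I place the structure on the path: this is a late transition state. How many stages does the path have? The path runs in one stage.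

Back to my opening orbitals. Does charge move onto Si6 or away from H8 on the way up? I follow both atoms. Si6 holds 0.60 e on Si6 at the reactant end of the path and then 0.60 e on Si6 at the transition state. H8 holds -0.14 e on H8 at the reactant end of the path and then -0.10 e on H8 at the transition state.

Only the energy remains. Energies are given in electronic energy at ωB97X-D/def2-TZVP//B3LYP-D3(BJ)/def2-SVP in the gas phase and a barrier is counted from the complex of the two partners, unless something else is named. How high is the step? The calculation gives a barrier of 11.1 kcal/mol above the complex of the two partners, in electronic energy at ωB97X-D/def2-TZVP//B3LYP-D3(BJ)/def2-SVP in the gas phase. Where does the step end? It ends with a -38.6 kcal/mol reaction energy between the minima at the two ends of the path, in electronic energy at ωB97X-D/def2-TZVP//B3LYP-D3(BJ)/def2-SVP in the gas phase.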